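Let us begin with what the forecaster has on the board: the drawn structures and the bonds that change. It sees no computed number of any kind. Here is the reaction as drawn: `CN(C)S(=O)(=O)N[c:7]1[cH:5][c:8](Nc2ncccc2-c2nc(nc(C)n2)N)cnc1Cl.[CH3:9]>>S(=O)(N[C:7]1[C@H:5]([C:8](C=NC=1Cl)Nc1ncccc1-c1nc(nc(n1)N)C)[CH3:9])(N(C)C)=O`. We read the drawing together. The carbon of the methyl radical, C9, forms a new bond to C5, the ring carbon carrying hydrogen between C7 and C8. C8 bears the amino nitrogen, C7 bears the sulfamide nitrogen, and the same ring carries a chlorine and a ring nitrogen. In the product, C8-C5 and C7-C5 are drawn as single bonds.

The step is an attack of a small carbon radical on a carbon of a six-membered aromatic ring.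

The forecaster pictured methyl as a nearly neutral, slightly nucleophilic radical. It reasoned that the ring nitrogen, the chlorine and the sulfamide group lower the acceptor orbital of the ring, and it expected that to help such a radical. The forecaster thought the lone pair of the amino nitrogen would stabilise the developing radical at C8. The forecaster argued that the sulfonamide nitrogen would offer similar help at C7. The forecaster judged that the two substituted neighbours of C5 would impose a mild penalty, and it assumed that the small radical would keep that penalty low. The forecaster concluded with one figure for the barrier.

The forecaster reasoned that the ring gives up its aromatic character, and it expected the step to release only moderate energy. The forecaster inferred an early transition state, and it expected the forming C5-C9 bond to be long there.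

Now we turn to the calculation. Structures and energies are those of OrbMol v2, which is a neural network potential. Counting starts at the separate molecules, in gas-phase electronic energy.

How high is the step? For the addition at C5 we have a barrier that comes to 4.9 kcal/mol. The blind forecast of 8.0 kcal/mol for the barrier came out 3.1 kcal/mol too high. The path started from a single starting conformer.

Across the whole step we find a reaction energy of -23.1 kcal/mol between the separate, relaxed molecules of both sides.

The ring bonds at C5 come next. The reactant has a C8-C5 separation of 1.39 Å at the path's start and C7-C5 measuring 1.38 Å at the start of the path. The transition state has C8-C5 of length 1.41 Å in the transition structure and C7-C5 measuring 1.40 Å in the transition state. In the product we see C8-C5 measuring 1.50 Å in the path's last minimum and C7-C5 measuring 1.49 Å at the product end of the path.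

That leaves the new bond itself. The product has C5-C9 at 1.54 Å at the product end of the path. The transition state has C5-C9 of length 2.22 Å at the saddle. The guess of 2.28 Å for C5-C9 lay 0.06 Å too long. The potential was fitted to ωB97M-V/def2-TZVPD. A fit to DFT on similar steps raised the energy of the separated reactants by four tenths of a kcal/mol.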